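`CC/[N:5]=[C:9](\C)[CH-:4][N+:8]#[C:1]CC(C)C`

The drawing places an ethyl group on N5, a methyl group on C9 and an isobutyl group on C1 in the reaction `CC/[N:5]=[C:9](\C)[CH-:4][N+:8]#[C:1]CC(C)C>>CC[n:5]1[c:9](C)[cH:4][n:8][c:1]1CC(C)C`. The step drawn here, read from left to right, is a ring closure of a C-imidoyl nitrile ylide to an imidazole. On the left stands a single open-chain molecule, the ylide, whose reacting chain of five atoms runs N5, C9, C4, N8, C1. N5 is an imine nitrogen, doubly bonded to C9. C4 carries one hydrogen and the formal negative charge, while N8 carries the formal positive charge and is triply bonded to C1. On the right stands a single molecule as well, the imidazole, a neutral five-membered ring with two nitrogens. The new bond is C1-N5, which joins the two ends of the chain. No bond is gone as drawn: each pair of atoms bonded on the left is still bonded on the right. The isobutyl group and the ethyl group now stand on neighbouring ring atoms. With the ring written in alternating single and double bonds, C9-N5 drops to a single bond, C4-C9 rises to a double bond, and C1-N8 drops to a double bond. The formal charges on C4 and N8 are gone on the right. Both reaction energies are differences between the reactant and the product, each at its lowest located minimum, product side less reactant side; geometries, harmonic frequencies and energies are all computed at B3LYP-D3(BJ)/def2-SVP in the gas phase; the class is one in which one molecule becomes another; free energies are for ideal gases at 298.15 K, each species at 1 atm; the entropy term of a correction is minus that temperature times the change of entropy, so a loss of entropy gives it a plus sign. The electronic reaction energy of this step, -59.3 kcal/mol, becomes -55.0 kcal/mol in free energy: the correction amounts to +4.3 kcal/mol. Zero-point energy and thermal enthalpy give +2.0 kcal/mol of the correction, the entropy term +2.3 kcal/mol. Over 17,607 computed steps of every class in which one molecule becomes another (up to 26 non-hydrogen atoms), the corrections have their median at +0.1 kcal/mol; -1.6 kcal/mol to +3.1 kcal/mol holds four in five; for any such step of a class not counted here the rule by the count of molecules lets the electronic reaction energy stand as the estimate; margin 3.0 kcal/mol. In this one class 77 steps are counted: median correction +4.9 kcal/mol, four fifths of them between +3.8 kcal/mol and +5.8 kcal/mol; the step told here stands inside that range. To estimate the reaction energy in free energy of a further step of this class, add 4.9 kcal/mol to its electronic reaction energy and allow a margin of 1.1 kcal/mol, which is that range's greatest distance from the median and holds at least four in five of the counted corrections; neither margin says how accurate a reaction energy is at this level: each measures the spread of the correction. Worked on this step, the rule by the count of molecules keeps -59.3 kcal/mol; the calculation has -55.0 kcal/mol; the two lie 4.3 kcal/mol apart, outside the count's margin of 3.0 kcal/mol. The class's rule yields -59.3 kcal/mol plus 4.9 kcal/mol, that is -54.4 kcal/mol, and leaves 0.6 kcal/mol to the computed -55.0 kcal/mol: inside the class's margin of 1.1 kcal/mol; the nearer estimate is the class's. For steps of this kind the more reliable ωB97M-V/def2-TZVP puts the electronic reaction energy about 7 kcal/mol lower than B3LYP-D3(BJ)/def2-SVP does, which would make it about -66 kcal/mol for this step.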